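The bonds that change lead this account. `[Pd+:3]<-1([CH2:6][CH2:1]c2cc(ccc2O)[C@@H](n2cncn2)c2ccc(cc2)C#N)<-[P:4](CC[P:5]1(C)C)(C)C>>[PdH+:3]<-1<-2(<-[P:4](C)(CC[P:5]2(C)C)C)<-[CH2:6]=[CH:1]1c1c(O)ccc([C@H](c2ccc(cc2)C#N)n2cncn2)c1` As drawn, Pd3-H1 forms, and C1-H1 breaks; C1 joins Pd3 as part of the bound alkene. The step is the loss of a beta hydrogen from a cationic palladium alkyl to the metal. An arrow in the drawing marks a ligand atom that lends electrons to the metal, and arrows from neighbouring carbons stand for one side-on hold. The neural network potential OrbMol v2 produced both geometries and energies. The drawing leaves it out, but at the start H1 and C1 are already held by Pd3, an agostic contact. The ligands on Pd3 at the start include bis(dimethylphosphino)ethane. An ethane bridge joins P4 and P5, and each of these phosphorus atoms carries methyl groups. C6 ends the chain on the metal, and C1 beside it bears a phenol ring, with the hydroxyl group on the ring carbon next to the attachment point. Opposite that hydroxyl on the ring, a stereogenic carbon bears a triazole ring and a benzonitrile ring. The system is a singly charged cation, computed without a counterion. At the start C6 stands across Pd3 from P5, at the end the former H1 from P4, and no rearranged form was computed.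

A blind forecast came first, made with the drawing, the kind of step and a note on the starting form in view, and with no number. The forecaster reasoned that the start was already a side-on complex with a stretched C1-H1 bond, which left only a short slide of H1 onto Pd3 and a small barrier. The chelating diphosphine, an electron-rich donor with a tight bite, was taken to hold the square-plane geometry and to make the hydride easy to form. H1 ending opposite P4 set hydride and phosphorus competing across the metal, and this was judged to put the hydride-olefin product slightly uphill. The aryl group on C1 was thought to help a little, its electron-rich phenol ring conjugating with the forming double bond and stabilising the partial positive charge on C1, though the bulk of the substituted olefin was taken to loosen its hold on the metal. The ortho hydroxyl and the remote triazole and nitrile arm were set aside as having little net effect. For a mildly uphill step, the forecaster placed the saddle somewhat late, with Pd3-H1 almost a full hydride bond and C1-H1 well stretched.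

The calculation opens with the moving hydrogen. C1-H1 is 1.17 Å before the step and 1.68 Å in the transition state. The guess of 1.53 Å for C1-H1 in the transition structure proved 0.15 Å too short. Pd3-H1 goes from 1.60 Å in the transition structure to 1.58 Å after the step. For Pd3-H1 at the saddle point the forecast stood at 1.61 Å, 0.01 Å too long. The other contacts on the metal and the carbon frame follow. Before the step Pd3-C1 is 2.37 Å, at the transition state 2.29 Å. Pd3-C6 passes from 2.03 Å before the step to 2.14 Å in the transition state and to 2.30 Å after the step. C6-C1 passes from 1.50 Å through 1.41 Å in the transition state to 1.37 Å. At the saddle point Pd3-P5 comes to 2.28 Å; it is 2.35 Å before the step and 2.23 Å after the step. Pd3-P4 moves from 2.23 Å through 2.31 Å in the transition structure to 2.35 Å.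

The energies come next. OrbMol v2 was fitted to ωB97M-V/def2-TZVPD; a small network taught at that level on like steps corrected its electronic energies. The electronic energies include no zero-point energy, while a hydrogen moves in this step. The zero is the first minimum, in gas-phase electronic energy. The step crosses a 5.1 kcal/mol barrier. The barrier rests on a single starting conformer. On the barrier the forecaster offered 4.5 kcal/mol, which is 0.6 kcal/mol too low. The step ends 1.1 kcal/mol above its start. The guess for the end minus the start, 2.5 kcal/mol, proved 1.4 kcal/mol too high. Just this one step of the cycle was calculated.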